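In `[H]/N=[CH:9]/C.C=[CH:6][N:8](C)C>>[H]/N=[C:9](/C)[N:8](C)C.C=[CH2:6]`, which bonds have to be made and broken, and what barrier does the calculation give for that change?

Two bonds have to be made and two broken: C6-H9 forms, N8-C9 forms, C9-H9 breaks, N8-C6 breaks. A carbon-hydrogen bond forms, a carbon-nitrogen bond forms, a carbon-hydrogen bond breaks and a carbon-nitrogen bond breaks: this pattern the step shares with the other members of its class, steps that start from two molecules, all from a public data set, all recomputed alike. Of a structure only the changing bonds, and which of them have an atom in common, decide on membership; 9 non-hydrogen atoms is the largest member's size.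

Take the two molecules in turn. One, `[H]/N=[CH:9]/C`, is the imine of acetaldehyde, with a hydrogen on its nitrogen. Its reacting carbon, C9, is the imine carbon: it carries a methyl group and H9, and it is double-bonded to that nitrogen. The other, `C=[CH:6][N:8](C)C`, is an enamine. Its reacting carbon, C6, is the inner carbon of a vinyl group: it carries one hydrogen and N8, and it is double-bonded to a methylene end. N8 carries two methyl groups. Both molecules are neutral as drawn. At the saddle point the reacting atoms form a ring of four atoms: C6, H9, C9 and N8. One product, `[H]/N=[C:9](/C)[N:8](C)C`, is an amidine: C9 now bears N8 in place of H9. The other, `C=[CH2:6]`, is ethene: C6 now bears the former H9 in place of N8.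

The geometries come from B3LYP-D3(BJ)/def2-SVP; the barriers, electronic energies in the gas phase, count from the separated molecules. Between B3LYP-D3(BJ)/def2-SVP and ωB97M-V/def2-TZVP this step's barrier moves by +5.6 kcal/mol: from 76.6 kcal/mol to 82.2 kcal/mol. Among the 60 steps of its class computed alike the median move is +6.6 kcal/mol; between +4.9 kcal/mol and +11.8 kcal/mol lie eight of ten: this step lies inside that span. What carries over to a next step computed alike is the barrier at B3LYP-D3(BJ)/def2-SVP plus the class's median, with an allowance of 5.2 kcal/mol, as an estimate of the barrier at ωB97M-V/def2-TZVP: it held in eight of ten or more of these steps. This step's own barriers, 76.6 kcal/mol at B3LYP-D3(BJ)/def2-SVP and 82.2 kcal/mol at ωB97M-V/def2-TZVP, differ by 5.6 kcal/mol; adding the median gives 83.2 kcal/mol and leaves 1.0 kcal/mol: within the allowance. The 60 steps counted include this step.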